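`c1ccc2[c:8]([n:2]1)[n:6](-[c:3]1[c:4](ccc[cH:1]1)[O:7]C)[c:5](c(c2OC(C)=O)CC=C)=O`

A fused pair of six-membered rings, a pyridine ring sharing an edge with a lactam ring, is joined through the ring nitrogen N6 to a benzene ring in compound P, `c1ccc2[c:8]([n:2]1)[n:6](-[c:3]1[c:4](ccc[cH:1]1)[O:7]C)[c:5](c(c2OC(C)=O)CC=C)=O`, and the single bond N6-C3 is the axis of interest. The source of energies and coordinates is the neural network potential OrbMol v2. The allyl and acetoxy groups sit on neighbouring carbons at the far edge of the lactam ring, away from that bond. The pyridine nitrogen N2 is bonded to C8, the fusion atom attached to N6. Of the four atoms beside the axis of compound P, C5 bears a carbonyl oxygen, C8 belongs to a fused ring, C1 bears a hydrogen and C4 bears a methoxy group. Going through the plane brings C8 of compound P past C1 and C5 past C4.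

Compound Q, `COc1c[cH:10][c:15]([c:13](c1)OC)-[n:17]1[c:12]2[n:16]cccc2[nH][c:14]1=O`, again joins a fused core to a benzene ring through nitrogen: a five-membered cyclic urea shares an edge with a pyridine ring, and the urea nitrogen N17 is bonded to C15 of a benzene ring carrying a pair of methoxy groups. The other urea nitrogen bears a hydrogen and stands on the side opposite the axis, while the pyridine nitrogen N16 is bonded to C12. Around N17-C15 of compound Q, C13 bears a methoxy group, C10 bears a hydrogen, C12 belongs to a fused ring and C14 bears a carbonyl oxygen. Going through the plane brings C12 of compound Q past C10 and C14 past C13.

Compound R, `[n+:23]1([O-])ccc[cH:22][c:20]1-[c:21]1[c:19]2[cH:18]cc(OCC(=O)O)c(c2o[n:25]1)Cl`, is joined carbon to carbon instead. A five-membered ring containing N25 and its bonded oxygen is fused to a benzene ring that bears a chloro group and an oxyacetic acid chain, and C21 of the five-membered ring is bonded to C20 of a pyridine oxide ring. The hydrogen H18 sits on the benzene carbon next to C19, and H22 sits on C22. Next to the axis of compound R, N23 bears an N-oxide oxygen, C22 bears a hydrogen, C19 belongs to a fused ring and N25 is bare. In the flat form of compound R C19 lines up with C22, and N25 with N23.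

In each the step is a biaryl-type turn through the plane. Compounds P and Q turn about a bond from nitrogen to carbon, and compound R about a bond from carbon to carbon. The molecules differ in more than the groups next to the axis. How, then, do the barriers of the series rank?

The scale is gas-phase electronic energy, from the starting form. The path of the first case requires a climb of 28.7 kcal/mol to the saddle point for compound P. A single starting conformer stands behind each barrier. The twist of one ring against the other of compound P moves from about 85° through 12° at the top of the barrier to about 85°. C4-O7 of compound P turns as well on the way. On the edge where C8 of compound P faces C1, the closest contact at the top of the barrier is N2···H1 at 2.22 Å. The end of compound P lies at 0.1 kcal/mol against the start, which counts as level.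

The urea case passes through a saddle point 18.4 kcal/mol above the start for compound Q. The twist of one ring against the other of compound Q goes from about 75° in the starting form to 1° at the top of the barrier and to about 75° in the final form. Where C12 of compound Q passes C10, N16···H10 closes to 1.97 Å at the top of the barrier. End minus start of compound Q is 0.1 kcal/mol, too little to call one the lower. The potential approximates ωB97M-V in def2-TZVPD.

The carbon-to-carbon axis presents a 9.4 kcal/mol barrier for compound R. At the top of the barrier the angle between the two ring planes of compound R comes to 0°; it is about 35° in the starting form and about 35° in the final form. Where C19 of compound R passes C22, H18···H22 closes to 1.84 Å at the top of the barrier. End minus start of compound R is 0.1 kcal/mol, too little to call one the lower. A single saddle point was computed for each molecule, and others may exist. Read together, the saddle points of the series give a single sequence. From the lowest barrier to the highest the order is compound R, compound Q, compound P.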